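`COC[N:9]=[N+:3]=[N-:4].COC(=O)OC[C:1]#[CH:7]>>COC[n:9]1[n:3][n:4][c:1](COC(=O)OC)[cH:7]1`

`COC[N:9]=[N+:3]=[N-:4].FC(F)(F)C[C:1]#[CH:7]>>COC[n:9]1[n:3][n:4][c:1](CC(F)(F)F)[cH:7]1`

Each of the two reactions drawn here, read from left to right, is a 1,3-dipolar cycloaddition of an azide to an alkyne.

Both reactions start from the same azide, methoxymethyl azide: a methoxy group on a methylene carbon that carries the chain N9, N3, N4, with N9 bonded to that carbon and N4 at the free end. Both partners are terminal alkynes with the same reacting end: C7 carries a hydrogen, C1 carries a methylene carbon, and C7-C1 is the triple bond. In both reactions two bonds form, N9-C7 and N4-C1, and no bond breaks outright. The triple bond C7-C1 ends up as a bond of the new ring, and N3-N4 ends up as a ring bond as well. The one group that is changed hangs on the methylene carbon bonded to C1. In the methoxycarbonyloxy member it is the methoxycarbonyloxy group, attached through an oxygen; in the trifluoromethyl member it is the trifluoromethyl group, attached through its carbon. The group is on neither reacting carbon: the methylene carbon lies between it and C1. Each product is a five-membered triazole ring of N9, N3, N4, C1 and C7, with the methoxymethyl group on N9, a hydrogen on C7, and the methylene carbon with its group on C1.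

A gap is called only where it is larger than 1.0 kcal/mol; no structure is optimised anew in the solvent model: the geometries are the gas-phase ones; for either member a barrier is the height above the separated molecules; every barrier below is an electronic energy at B3LYP-D3(BJ)/def2-SVP.

In the gas phase the calculation gives 11.2 kcal/mol for the methoxycarbonyloxy member and 12.7 kcal/mol for the trifluoromethyl member: the methoxycarbonyloxy member has the lower one, by 1.5 kcal/mol.

For the methoxycarbonyloxy member the barrier in a conductor-like polarizable continuum model of acetonitrile is 13.3 kcal/mol, for the trifluoromethyl member it is 14.7 kcal/mol, a gap of 1.4 kcal/mol with the methoxycarbonyloxy member as the lower.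

The change from the gas phase to the conductor-like model of acetonitrile moves the methoxycarbonyloxy member's barrier by +2.1 kcal/mol and the trifluoromethyl member's by +2.0 kcal/mol; with its sign, as the trifluoromethyl member's barrier less the methoxycarbonyloxy member's, the gap reads +1.5 kcal/mol and then +1.4 kcal/mol: a move of 0.1 kcal/mol.

With 420 pairs of 327 reactions of this class counted, the sizes of the moves have these medians: 2.0 kcal/mol for a barrier, 0.3 kcal/mol for a gap; for eight of ten gaps the move is 0.8 kcal/mol or less; of the 226 pairs whose gap is called in the gas phase, the order is kept in the conductor-like model of acetonitrile by 185, turned round by none and too close to call for 41; this pair is one of those counted.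

Should a further pair of this class come up, the gap in the gas phase stands for the gap in the conductor-like model of acetonitrile, give or take 0.8 kcal/mol in eight cases of ten; the barriers themselves move at least twice as far: 2.0 kcal/mol in the median against 0.3 kcal/mol; these numbers leave aside how near the continuum model comes to the truth.

This pair's own move of the gap, 0.1 kcal/mol, lies within the 0.8 kcal/mol of eight in ten; the methoxycarbonyloxy member has the lower barrier in the gas phase and in the conductor-like model of acetonitrile alike: the order holds.

How often such an estimate holds was counted on some computed cases of the class; for further cases it may hold less often.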